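Bonds first, straight off the step: `[CoH:1]<-1(<-[CH2:2]=[CH:5]1c1nc2c(o1)cccc2)(<-[P:3](c1ccccc1)(c1ccccc1)c1ccccc1)(<-[C-]#[O+])<-[C-]#[O+]>>[Co:1](<-[C-]#[O+])([CH2:2][CH2:5]c1nc2ccccc2o1)(<-[P:3](c1ccccc1)(c1ccccc1)c1ccccc1)<-[C-]#[O+]`. C5-H1 forms while Co1-H1 and Co1-C5 turn into an agostic contact. The drawing shows an insertion of an alkene into a cobalt-hydrogen bond that gives the linear alkyl. An arrow shows a ligand atom that lends electrons to the metal, and arrows from neighbouring carbons stand for one side-on hold. The neural network potential OrbMol v2 gave both energies and geometries; OrbMol v2 imitates ωB97M-V/def2-TZVPD, and a small network trained at that level on like steps corrected geometries and energies alike. Now for what sits on the metal. In the start form, Co1 carries the hydrogen H1 and the side-on alkene C2-C5, whose terminal carbon C2 is a methylene and whose carbon C5 bears a benzoxazole ring. At the start Co1 holds triphenylphosphine and two carbon monoxide ligands, and all of those ligands stay on the metal from start to end. In the end form, C2 sits on Co1 as the alkyl carbon, and C5 carries the former H1 along with the ring. The drawing omits it, but at the end H1 and C5 are still held by Co1, an agostic contact. All three points were computed as singlets.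

The forecaster saw the structures, the type of step, the method and a remark on the start, but no number. The forecaster judged the metal a crowded centre and reasoned that the alkene had to turn about its hold on Co1 before H1 could reach C5. It expected that turn to cost some energy, with back-donation partly lost to an electron-poor, ring-conjugated alkene held firmly by the electron-rich, phosphine-bearing metal. It noted that H1 had to go to the more hindered carbon C5 while Co1 kept C2, and it judged that the ring could stabilise charge developing there. It reasoned that hydrogen migration on cobalt usually carries little electronic penalty, and it settled on a modest barrier with the turn included. For the end it expected an unsaturated alkyl that lost the metal's hold on the alkene and the conjugation with the ring, gaining only a strong carbon-hydrogen bond and a metal-carbon bond, and it called the step mildly uphill even with a weak agostic contact returning some energy. It reasoned that an uphill step placed the saddle point slightly late, with Co1, H1 and C5 in a tight arrangement and Co1-H1 only modestly stretched.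

Now for what the calculation gave. Energies are gas-phase electronic energy, counted from the starting form. The top of the step is a saddle point 14.8 kcal/mol above the start. One starting conformer lies behind the barrier. The guess for the barrier, 13.0 kcal/mol, turned out 1.8 kcal/mol too low. And the far side of the step? The end lies 5.4 kcal/mol above the start. The guess of 5.0 kcal/mol for the end minus the start ended up 0.4 kcal/mol too low. A caution for the energy column: the electronic energies hold no zero-point energy, and a hydrogen moves in this step.

Lengths next, beginning with the new partner of the moving hydrogen. C5-H1 is 1.58 Å at the saddle and 1.17 Å in the product form. The guess for C5-H1 at the saddle, 1.60 Å, turned out 0.02 Å too long. Its old partner comes after that. Co1-H1 moves from 1.46 Å in the reactant form to 1.48 Å at the saddle and to 1.74 Å in the product form. The guess for Co1-H1 at the transition state, 1.53 Å, proved 0.05 Å too long. Co1-C5 is 2.06 Å in the reactant form, 2.06 Å at the saddle point and 2.21 Å in the product form. Then the carbon pair of the alkene: C5-C2 is 1.40 Å in the reactant form, 1.43 Å in the transition state and 1.50 Å in the product form. Co1-C2 is 2.01 Å at the saddle point and 1.95 Å in the product form. The shape at the top reads like this: at the transition state the angle C2-Co1-H1 comes to 82°, and the angle Co1-H1-C5 is 85° at the transition state. The alkene starts turned across the bond from Co1 to H1 and has not fully lined up at the saddle point. At the start P3 stands opposite H1 on Co1, and at the end it stands beside H1. Limits to keep in the notes: one arrangement of the ligands was computed. No other reactive group of the molecule was tested. The earlier and later steps of the cycle were not computed. The drawing fixed which carbon ends on cobalt, and the calculation did not choose it.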